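Start with what is drawn. Partner A is `CC(=O)[C:2]#[N+:6][O-:1]`, which bears O1, C2 and N6, and partner B is `CO/[CH:8]=[CH:3]/C=O`, which bears C3 and C8. In partner A the carbon C2 carries an acetyl group and is triply bonded to N6, which bears the formal positive charge next to the negatively charged O1. In partner B the alkene carbon C8 carries a methoxy group and its neighbour C3 carries a formyl group, the two groups standing trans across the double bond. The product `CO[C@H:8]1[C:2](C(C)=O)=[N:6][O:1][C@@H:3]1C=O` is a ring of five atoms. To get there, C2-C8 forms and O1-C3 forms. The triple bond C2-N6 drops to a double bond, and C8-C3 drops to a single bond.

What would one expect from these structures alone? The forecaster reasoned that the acetyl group should pull down the empty orbital of the dipole, and that the methoxy group should push up the filled orbital of the alkene. It reasoned that this pair of orbitals should govern the step, with their largest weights expected on C2 and on C8, but it was mistaken about C8, since the filled orbital of this alkene has its larger weight on C3. The forecaster concluded that the carbon-carbon bond should be the further advanced of the two at the saddle point, and that the oxygen-carbon contact should be the longer one. For the height of the climb, the forecaster thought that this pairing of groups should help, that losing the conjugation of the enal should cost something, and that counting from the complex should add a small amount.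

Now the saddle point itself, where the reacting atoms form a ring of five atoms. The optimised structure has lengths of 2.07 Å for C2-C8 and 2.42 Å for O1-C3 at the transition state. On the carbon-carbon distance, the forecast of 2.15 Å for C2-C8 came out 0.08 Å too long, which counts as a hit. For the contact to oxygen, the forecast of 2.40 Å for O1-C3 came out 0.02 Å too short, which counts as a hit.

How far has each new bond come? A word on definitions: the charges are IAO charges and the bond orders are of Wiberg's kind, in the IAO basis, at B3LYP-D3(BJ)/def2-SVP. By that count the bond order of C2-C8 at the transition state, 0.36, is larger than that of O1-C3, 0.19. The blind forecast that C2-C8 would be further along than O1-C3 at the transition state holds: at the transition state, C2-C8 is further along than O1-C3. Followed from end to end, the path runs in one stage, and along the path O1-C3 lags behind C2-C8.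

Which partner hands over electrons? The computed populations say that partner B has given up 0.06 e of charge at the transition state.

How high is the climb? The convention comes in here: unless something else is named, an energy here is an electronic energy at ωB97M-V/def2-TZVP on geometries from B3LYP-D3(BJ)/def2-SVP in the gas phase, and a barrier is counted from the complex of the two partners. The calculation finds a 21.1 kcal/mol barrier in electronic energy above the complex of the two partners at ωB97M-V/def2-TZVP//B3LYP-D3(BJ)/def2-SVP in the gas phase. The blind forecast of 12.0 kcal/mol for the barrier in electronic energy above the complex of the two partners at ωB97M-V/def2-TZVP//B3LYP-D3(BJ)/def2-SVP in the gas phase came out 9.1 kcal/mol too low.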